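`C[C:8](c1cccc(F)c1)=[CH2:9].C[C:10](=[O:7])[O:6][OH:3]`

Start with the alkene. C8 carries a methyl group and an aryl ring with a fluorine on it, while C9 is a plain methylene end. On the other partner, O3 is the outer oxygen of the peracid: it holds H3 and is joined to O6, and O6 sits on the carbonyl carbon C10, whose carbonyl oxygen is O7. The reaction as drawn is `C[C:8](c1cccc(F)c1)=[CH2:9].C[C:10](=[O:7])[O:6][OH:3]>>C[C@:8]1(c2cccc(F)c2)[CH2:9][O:3]1.C[C:10]([OH:7])=[O:6]`. As drawn, from left to right, this step is an epoxidation of an alkene by a peracid (the Prilezhaev reaction). Reading the two sides against each other, O3 ends up bonded to both C8 and C9, the O3-O6 and O3-H3 bonds break, and H3 ends up on O7 in the new H3-O7 bond.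

The forecaster reasoned that C8 could carry developing positive charge through the ring. It judged the double bond to be activated, and it expected a barrier above the complex to match. The forecaster reasoned that C9-O3 would shorten first and that O3-O6 would stretch substantially only once that partial bond existed. The forecaster assumed a strongly exothermic step, so it inferred an early transition state. It pictured one transition state with two stages: O3 closing on C9 with the onset of O3-O6 cleavage, then collapse to the epoxide with H3 passing to O7.

Now to the calculation. Barriers are counted from the complex of the two partners; unless something else is named they are given in electronic energy, in the gas phase, at B3LYP-D3(BJ)/def2-SVP. By bond order is meant the Wiberg bond order in the IAO basis.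

Where does the transition state lie? The transition state lies at 32% of the stretch of the path in which the bonds change. Look at O3 and the atoms joined to it: 32% into the stretch of the path in which the bonds change, the electronic energy at B3LYP-D3(BJ)/def2-SVP in the gas phase stands at 20.4 kcal/mol above the complex of the two partners; C9-O3 is 1.94 Å long (bond order 0.39), C8-O3 is 2.34 Å long (0.18), H3-O7 is 1.64 Å long (0.15), O3-H3 is 1.01 Å long (0.72), O3-O6 is 1.83 Å long (0.51). The climb to this point comes out as a barrier of 30.0 kcal/mol in electronic energy above the complex of the two partners at ωB97M-V/def2-TZVP//B3LYP-D3(BJ)/def2-SVP in the gas phase. The path's own figure is a barrier of 20.4 kcal/mol in electronic energy above the complex of the two partners at B3LYP-D3(BJ)/def2-SVP in the gas phase. The blind forecast of 14.0 kcal/mol for the barrier in electronic energy above the complex of the two partners at B3LYP-D3(BJ)/def2-SVP in the gas phase lies 6.4 kcal/mol under the calculated value. As for its position, the blind forecast that the transition state would be early holds: judged by how far the bond changes have come at the transition state, 26% on average (under 40% early, over 60% late), the transition state is early; the per cent of the stretch says where it lies on the way, which is another measure.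

Do the bonds change together or one after the other? Along the path O3-O6 changes before O3-H3. Along the path C8-O3 lags behind C9-O3. For H3, along the path H3-O7 and O3-H3 change together. Take C9-O3 and O3-O6 on their own: C9-O3 reaches half of its change at 37% of the stretch of the path in which the bonds change, and O3-O6 reaches half of its change at 34% of that stretch. The blind forecast that C9-O3 would change before O3-O6 along the path stays open: the calculation does not settle it. Regarding the form of the path, the forecast that the path would run in two stages does not hold: the path has a single stage.

Now follow H3 between O3 and O7: 73% into the stretch of the path in which the bonds change, the electronic energy at B3LYP-D3(BJ)/def2-SVP in the gas phase stands at 1.6 kcal/mol above the complex of the two partners; C9-O3 is 1.44 Å long (bond order 0.91), C8-O3 is 2.01 Å long (0.41), H3-O7 is 1.45 Å long (0.30), O3-H3 is 1.11 Å long (0.55), O3-O6 is 2.25 Å long (0.09). The point at 73% of that stretch is not the path's end: its energy stands 53.6 kcal/mol above the minimum at the product end of the path. The step comes with a -52.0 kcal/mol reaction energy in electronic energy between the minima at the two ends of the path at B3LYP-D3(BJ)/def2-SVP in the gas phase.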